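I start with what the two paths share. The same two molecules come in: the azide `CS(=O)(=O)[N:5]=[N+:4]=[N-:2]` and the alkene `C1CC([CH:7]=[CH2:6])C1`. I read the azide as a chain of three nitrogens. N5 carries the methanesulfonyl group, N4 is the middle atom, and N2 is the terminal atom. The alkene has two carbons in its double bond. C7 carries the cyclobutyl group, and C6 is a methylene end. I keep these labels through both paths.

Each path joins the two ends of the nitrogen chain to the two alkene carbons. Two new bonds form in each. Each product holds a five-membered ring made of N5, N4, N2, C6 and C7. In each product N5-N4 drops to a single bond. The bond between C6 and C7 drops to a single bond as well. At the transition state the reacting atoms form a ring of five atoms on both paths.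

Now the fork. It lies in which carbon meets which nitrogen. The substituted carbon at substituted nitrogen path is drawn `CS(=O)(=O)[N:5]=[N+:4]=[N-:2].C1CC([CH:7]=[CH2:6])C1>>CS(=O)(=O)[N:5]1[N:4]=[N:2][CH2:6][C@@H:7]1C1CCC1`. Here N5-C7 forms and N2-C6 forms, and the product is `CS(=O)(=O)N1N=NC[C@@H]1C1CCC1`. The substituted carbon at terminal nitrogen path is drawn `CS(=O)(=O)[N:5]=[N+:4]=[N-:2].C1CC([CH:7]=[CH2:6])C1>>CS(=O)(=O)[N:5]1[N:4]=[N:2][C@H:7](C2CCC2)[CH2:6]1`. Here N5-C6 forms and N2-C7 forms, and the product is `CS(=O)(=O)N1C[C@@H](C2CCC2)N=N1`. The four atoms are the same on both paths. The pairing differs.

That leaves me with three questions. How far have the new bonds come at each transition state? How high is each barrier? What sets the two transition states apart?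

I take the bonds one path at a time, and I fix my measure for them: bond orders are Wiberg bond orders in the IAO basis, at B3LYP-D3(BJ)/def2-SVP. On the pairing that puts N5 on C7, N5-C7 stands at 28% of its change in bond order at the transition state of the substituted carbon at substituted nitrogen path, and N2-C6 stands at 38% of its change in bond order. For the pair, on average the two forming bonds stand at 33% of their change in bond order.

I ask the same question of the other pairing, with N5 now on C6. Here N5-C6 stands at 33% of its change in bond order at the transition state of the substituted carbon at terminal nitrogen path, and N2-C7 stands at 36% of its change in bond order. For the pair, on average the two forming bonds stand at 34% of their change in bond order.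

Now the heights of the two saddle points. Both paths begin from the same pair of molecules, and here the level is ωB97M-V/def2-TZVP//B3LYP-D3(BJ)/def2-SVP in the gas phase, energies are told in electronic energy and a barrier is measured from the separated molecules, save where something else is named. Each path has its barrier, and the barrier in electronic energy above the separated molecules at ωB97M-V/def2-TZVP//B3LYP-D3(BJ)/def2-SVP in the gas phase on the substituted carbon at substituted nitrogen path, 18.4 kcal/mol, and that on the substituted carbon at terminal nitrogen path, 18.8 kcal/mol, are about the same. Side by side, the barrier in electronic energy above the separated molecules at ωB97M-V/def2-TZVP//B3LYP-D3(BJ)/def2-SVP in the gas phase of the substituted carbon at terminal nitrogen path and that of the substituted carbon at substituted nitrogen path lie 0.4 kcal/mol apart, which counts as about the same. I commit to the verdict of the calculation: the substituted carbon at substituted nitrogen path and the substituted carbon at terminal nitrogen path lie too close to name a winner.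

Then the products of the two paths. In the calculation, the reaction energy in electronic energy between the separate, relaxed molecules of the two sides at ωB97M-V/def2-TZVP//B3LYP-D3(BJ)/def2-SVP in the gas phase on the substituted carbon at substituted nitrogen path, -32.0 kcal/mol, and that on the substituted carbon at terminal nitrogen path, -31.5 kcal/mol, are about the same.

On to the third question, one part at a time. Where along its path does each saddle point stand? The transition state is early in both paths. How much of the bond change has each made by then? The mean share of their change in bond order that the two forming bonds have made at the transition state of the substituted carbon at substituted nitrogen path, 33%, and that at the transition state of the substituted carbon at terminal nitrogen path, 34%, are about the same. And how evenly do the two forming bonds share that change on each path? The synchronicity at the transition state of the substituted carbon at terminal nitrogen path, 0.96, is larger than that at the transition state of the substituted carbon at substituted nitrogen path, 0.85.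

One comparison of the two barriers remains: the barrier in electronic energy above the separated molecules at B3LYP-D3(BJ)/def2-SVP in the gas phase on the substituted carbon at substituted nitrogen path, 10.7 kcal/mol, and that on the substituted carbon at terminal nitrogen path, 10.9 kcal/mol, are about the same.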